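The question is how high the barrier of the step `C[N+:2](C)(C)[N-:3][C:5](=[O:4])[c:1]1ccccc1Cl>>C[N:2](C)C.Clc1cccc[c:1]1[N:3]=[C:5]=[O:4]` stands, how long the bonds at C1 are at its transition state, and what kind of transition state it is.

The forecaster reasoned that the N3-N2 bond would already be weak and polarized, with negative charge on N3 next to positive charge on N2. As drawn, from left to right, this step is a Curtius-type rearrangement of an N-acyl aminimide, the carbon group passing from the acyl carbon to nitrogen as the tertiary amine leaves. On the left stands one molecule. N2 bears three methyl groups and a formal positive charge, while N3 bears a formal negative charge and is joined to the carbonyl carbon C5. C5 holds O4 and also C1, a carbon of a benzene ring whose neighbouring ring carbon carries chlorine. On the right stand trimethylamine and an isocyanate, in which N3 is bound to C1 and to C5, and C5 to O4. One bond forms, C1-N3, and two break, C1-C5 and N3-N2; C5-N3 rises to a double bond.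

The forecaster pictured N3 becoming electron-deficient as N3-N2 stretched, and C1 moving across to it with its bonding pair. It pictured the aryl ring bridging C5 and N3 during that passage. The chlorine was expected to have only a small effect on the ease of the step, since the forecaster mistakenly thought it would lie away from C1, when it is in fact ortho, on the ring carbon next to C1. The forecaster judged that sharing of the charge on N3 with the carbonyl would steady the reactant and add to the cost of disrupting it. It reasoned that the formation of a very stable isocyanate and a free amine would work against that cost. The forecaster concluded that these influences would settle the barrier at one definite figure.

For the geometry, C1 was expected to stand between its old and new partners. The forecaster expected C1-C5 to be stretched and C1-N3 to be still long, and it guessed a figure for each. The forecaster concluded that the transition state would be central. It reasoned that bond breaking and bond forming would both be partly advanced by then, and that the formation of the isocyanate would not yet be complete.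

Turning to the calculation, what follows is electronic energy at ωB97M-V/def2-TZVP on geometries from B3LYP-D3(BJ)/def2-SVP in the gas phase wherever nothing else is named, with each barrier counted from the reactant at its lowest located minimum. The step as a whole carries a reaction energy in electronic energy between the separate, relaxed molecules of the two sides at ωB97M-V/def2-TZVP//B3LYP-D3(BJ)/def2-SVP in the gas phase that comes to -19.8 kcal/mol. For the height of the climb, keeping the structures of the saddle point and of the minima on both sides as B3LYP-D3(BJ)/def2-SVP gave them, the barrier in electronic energy above the reactant at its lowest located minimum in the gas phase is 30.3 kcal/mol at B3LYP-D3(BJ)/def2-SVP, 27.5 kcal/mol at B3LYP/6-31G(d), 29.5 kcal/mol at B3LYP-D3(BJ)/6-31G(d), 33.8 kcal/mol at PBE0-D3(BJ)/def2-SVP and 34.9 kcal/mol at ωB97M-V/def2-TZVP. The blind forecast of 32.0 kcal/mol for the barrier in electronic energy above the reactant at its lowest located minimum at ωB97M-V/def2-TZVP//B3LYP-D3(BJ)/def2-SVP in the gas phase was 2.9 kcal/mol too low.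

Next comes the geometry of the saddle point. The new bond to nitrogen ends with C1-N3 at 1.38 Å at the product end of the path, and the optimised structure has C1-N3 at 1.86 Å at the transition state. The forecast of 2.05 Å for C1-N3 was 0.19 Å too long. The bond from the ring to the acyl carbon opens with C1-C5 at 1.51 Å at the reactant end of the path, and the computed structure then has C1-C5 at 1.65 Å at the transition state. The forecast of 1.85 Å for C1-C5 was 0.20 Å too long. The bond to the departing amine opens with N3-N2 at 1.46 Å at the reactant end of the path and then stands as N3-N2 at 2.16 Å at the transition state.

What remains is the character of this transition state, and bond orders speak to that. Charges are IAO charges and bond orders are Wiberg bond orders in the IAO basis, at B3LYP-D3(BJ)/def2-SVP. The three bonds named in the drawing come to a bond order of 0.40 for C1-N3 at the transition state, a bond order of 0.61 for C1-C5 and a bond order of 0.27 for N3-N2. Around the acyl carbon the same structure has a bond order of 1.62 for C5-N3 and a bond order of 1.67 for C5-O4. The path runs in one stage. Measured against the two ends, C1-N3 has covered 36% of the way to its product bond order at the transition state, and C1-C5 has covered 37% of the way to its product bond order. For the bond to the amine, N3-N2 has covered 72% of the way to its product bond order. Along the path C1-N3 lags behind N3-N2, and along the path C1-C5 lags behind N3-N2. On average the three forming and breaking bonds stand at 48% of their change in bond order at the transition state, with a synchronicity of 0.75 at the transition state. The blind forecast that the transition state would be central holds: this is a central transition state.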